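`Fc1cccc([C:3]2=[C:7](C(F)(F)F)[C@@H:6]3CC[C@H:8]2[C:9]3=[O:1])c1>>[O+:1]#[C-:9].Fc1cccc([C:3]2=[CH:8]CC[CH:6]=[C:7]2C(F)(F)F)c1`

`O=C(C(F)(F)F)[C:3]1=[C:7](C(F)(F)F)[C@H:6]2CC[C@@H:8]1[C:9]2=[O:1]>>[O+:1]#[C-:9].O=C(C(F)(F)F)[C:3]1=[CH:8]CC[CH:6]=[C:7]1C(F)(F)F`

Read from left to right, both reactions drawn here are of one class: each is a cheletropic loss of carbon monoxide from a cyclic ketone to a diene.

What stays the same in the 3-fluorophenyl member and the trifluoroacetyl member is the bridged bicyclic ketone at the centre of each reactant. C6 and C8 are its bridgeheads, joined by three bridges: the doubly bonded pair C7 and C3, a pair of methylene carbons, and the carbonyl carbon C9 alone, which carries O1. C7 bears a trifluoromethyl group in both members, which places that group next to the bridgehead C6.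

The drawn change is also common to both. The bonds C8-C9 and C6-C9 break, and both of the bonds from the bridgeheads to the carbonyl carbon are thereby gone. C8-C3 rises to a double bond, C7-C6 rises to a double bond, C9-O1 rises to a triple bond, and C3-C7 drops to a single bond.

The one group that is changed stands on C3: a 3-fluorophenyl group in the 3-fluorophenyl member, a trifluoroacetyl group in the trifluoroacetyl member. C3 is an end of neither breaking bond. It lies next to C8, an end of C8-C9, and it is an end of both C8-C3 and C3-C7.

The products of each reaction are carbon monoxide, which holds C9 and O1, and a diene. The diene is a six-membered ring that carries the changed group and the trifluoromethyl group on neighbouring carbons.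

A gap is called only where it is larger than 1.0 kcal/mol; both media are asked on one set of geometries, optimised in the gas phase; either member's barrier starts from the reactant at its lowest located minimum; every barrier below is an electronic energy at B3LYP-D3(BJ)/def2-SVP. The 3-fluorophenyl member's barrier stands at 35.4 kcal/mol and the trifluoroacetyl member's at 31.8 kcal/mol in the gas phase: the two lie 3.6 kcal/mol apart, and the trifluoroacetyl member has the lower barrier. In a conductor-like polarizable continuum model of toluene one finds a barrier of 36.2 kcal/mol for the 3-fluorophenyl member and of 32.0 kcal/mol for the trifluoroacetyl member: the trifluoroacetyl member has the lower one, by 4.2 kcal/mol. From the gas phase to the conductor-like model of toluene the 3-fluorophenyl member's barrier moves by +0.8 kcal/mol and the trifluoroacetyl member's by +0.2 kcal/mol; the trifluoroacetyl member's barrier less the 3-fluorophenyl member's makes a gap of -3.6 kcal/mol before the change and of -4.2 kcal/mol after, a move of 0.6 kcal/mol. Taking the counted pairs of the class together, 320 pairs of 264 reactions, 1.1 kcal/mol is the median size of a barrier's move and 0.1 kcal/mol that of a gap's; eight of ten gaps move by 0.3 kcal/mol or less; 131 of the pairs have a gap that is called in the gas phase: in the conductor-like model of toluene the order is kept in 122 of these, turned round in none and too close to call in 9; this pair is one of those counted. Should a further pair of this class come up, the estimate of the gap in the conductor-like model of toluene is the gap in the gas phase, to within 0.3 kcal/mol in eight cases of ten; a barrier by itself moves by 1.1 kcal/mol in the median, at least twice as far as a gap (0.1 kcal/mol); these numbers leave aside how near the continuum model comes to the truth. This pair's gap moves by 0.6 kcal/mol, beyond the 0.3 kcal/mol that eight of ten keep; the order of the two holds, with the trifluoroacetyl member the lower in the gas phase as in the conductor-like model of toluene.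

How often such an estimate holds was counted on some computed cases of the class; for further cases it may hold less often.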